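`C[C:6](=[O:9])/[CH:2]=[CH:3]\[O:5][CH:1]=O`

The question is what replacing the hydrogen on C1 by an oxazol-2-yl group does to the barrier and to the transition state of the shift of C1 from O5 to O9.

Both reactions share one framework and one set of bond changes. A methyl group sits on the carbonyl carbon C6, which bears the oxygen O9. C6 is joined to the alkene carbons C2 and C3, and C3 carries O5, which in turn carries C1, itself a carbonyl carbon. The hydrogen member runs as `C[C:6](=[O:9])/[CH:2]=[CH:3]\[O:5][CH:1]=O>>C/[C:6]([O:9][CH:1]=O)=[CH:2]/[CH:3]=[O:5]`, and the oxazol-2-yl member runs as `C[C:6](=[O:9])/[CH:2]=[CH:3]\[O:5][C:1](=O)c1ncco1>>C/[C:6]([O:9][C:1](=O)c1ncco1)=[CH:2]/[CH:3]=[O:5]`. In each of them O9-C1 forms and O5-C1 breaks. In the same step, C6-C2 rises to a double bond, C3-O5 rises to a double bond, O9-C6 drops to a single bond and C2-C3 drops to a single bond.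

The one change is the group on C1: a hydrogen in one reaction, an oxazole ring in the other, joined through the ring carbon that stands between the ring nitrogen and the ring oxygen. The group sits directly on the atom at which one bond forms and one bond breaks.

Three questions are open. How high is the barrier in each member? How do O9-C1 and O5-C1 stand at each transition state? Where does each step end?

The barrier comes up for answer here. For the energies of this answer, barriers are counted from the reactant at its lowest located minimum; unless something else is named they are given in electronic energy, in the gas phase, at ωB97M-V/def2-TZVP//B3LYP-D3(BJ)/def2-SVP. With the group on C1 exchanged, from the hydrogen member to the oxazol-2-yl member the barrier in electronic energy above the reactant at its lowest located minimum at ωB97M-V/def2-TZVP//B3LYP-D3(BJ)/def2-SVP in the gas phase goes up by 3.4 kcal/mol, from 15.9 kcal/mol to 19.3 kcal/mol.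

Now the transition state of each member, bond by bond. The bond orders are of Wiberg's kind, in the IAO basis, at B3LYP-D3(BJ)/def2-SVP. Both bonds in question end on C1, the atom that carries the group. At C1, O9-C1 at the transition state of the hydrogen member, 1.71 Å, and O5-C1, 1.70 Å, are about the same. With the oxazole ring on C1, O9-C1 at the transition state of the oxazol-2-yl member, 1.69 Å, and O5-C1, 1.69 Å, are about the same. As for the progress of these bonds, at the transition state of the oxazol-2-yl member, O9-C1 and O5-C1 are about equally far along. Set side by side, the two members are about the same in the O9-C1 distance, the O5-C1 distance, the share of its change in bond order that O9-C1 has made and the share of its change in bond order that O5-C1 has made, all at the transition state. For the place of the saddle point on the path, the transition state is central in both members.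

Where does each step end? In the calculation, the reaction energy in electronic energy between the separate, relaxed molecules of the two sides at ωB97M-V/def2-TZVP//B3LYP-D3(BJ)/def2-SVP in the gas phase for the hydrogen member, 2.7 kcal/mol, and that for the oxazol-2-yl member, 3.5 kcal/mol, are about the same.

Last comes the comparison of the two barriers from the geometry's own method: the barrier in electronic energy above the reactant at its lowest located minimum at B3LYP-D3(BJ)/def2-SVP in the gas phase for the hydrogen member, 14.5 kcal/mol, is lower than that for the oxazol-2-yl member, 18.5 kcal/mol.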